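Which groups sit on the reacting atoms? A carbonyl carbon and the carbon next to it, which bears a methoxy group, are the centres of this step: `C=C(N)[C:9](=[O:1])[CH:8](C)[O:7]C>>C=C(N)[C:9]1([O:7]C)[O:1][CH:8]1C`. Sorted by what happens to the bonds, this step stands with steps that start from one molecule, from two public data sets, recomputed alike, in which likewise two carbon-oxygen bonds form, a carbon-oxygen bond breaks and a carbon-oxygen double bond becomes a single bond. Of a structure only the changing bonds, and which of them have an atom in common, decide on membership; 10 non-hydrogen atoms is the largest member's size.

What does the reactant hold at these atoms? Carbonyl carbon C9 carries O1 as its double-bonded oxygen, and its other neighbour beyond C8 is an alkene carbon bearing an amino group and a terminal methylene. C8 carries a methyl group, one hydrogen and the methoxy oxygen O7, which has a methyl group of its own on its other side.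

Which bonds change? The methoxy group passes from C8 to C9: C8-O7 breaks and C9-O7 forms. C8-O1 forms as well, and C9-O1 drops to a single bond.

What shape do the reacting atoms take at the saddle point? There they form a ring of four atoms.

What is new in the product? It is an epoxide, a ring of three atoms in which O1 bridges C9 and C8. C9 now bears the methoxy group beside the alkene carbon with its amino group, and C8 bears its methyl group and one hydrogen.

Gas phase, electronic energies, barriers from the minimum at the reactant end of the path; the geometries come from B3LYP-D3(BJ)/def2-SVP. This step's barrier is 76.3 kcal/mol at M06-2X/def2-TZVP and 72.5 kcal/mol at ωB97M-V/def2-TZVP: it moves by -3.8 kcal/mol. The 72 steps of its class computed alike show -3.0 kcal/mol in the median for that change, eight of ten between -3.9 kcal/mol and -2.4 kcal/mol: this step lies inside that span. The barrier at M06-2X/def2-TZVP with the class's median added came within 0.9 kcal/mol of the barrier at ωB97M-V/def2-TZVP in eight of ten or more of these steps: allow for as much on a next step of the class. Taken as it is, this step's barrier at M06-2X/def2-TZVP misses the one at ωB97M-V/def2-TZVP by 3.8 kcal/mol; adding the median gives 73.3 kcal/mol and leaves 0.8 kcal/mol: within the allowance. This step is itself among the 72 steps counted.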